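`C=CC[N+:8](=[CH2:4])[O-:6].O=C/[CH:7]=[CH:3]/C(F)(F)F`

The single change between the two reactions sits on N8: the allyl group of `C=CC[N+:8](=[CH2:4])[O-:6]` takes the place of the ethyl group of `CC[N+:8](=[CH2:4])[O-:6]`. Everything else in the pair is identical. Each of the two molecules meets the same alkene, `O=C/[CH:7]=[CH:3]/C(F)(F)F`, which carries a formyl group on C7 and a trifluoromethyl group on C3. The allyl reaction as drawn is `C=CC[N+:8](=[CH2:4])[O-:6].O=C/[CH:7]=[CH:3]/C(F)(F)F>>C=CC[N:8]1[CH2:4][C@@H:7](C=O)[C@H:3](C(F)(F)F)[O:6]1`, and the ethyl reaction is `CC[N+:8](=[CH2:4])[O-:6].O=C/[CH:7]=[CH:3]/C(F)(F)F>>CC[N:8]1[CH2:4][C@H:7](C=O)[C@@H:3](C(F)(F)F)[O:6]1`. The products are drawn with mirror-image configurations at C3 and C7, but the hand is arbitrary, since the reactions each give a racemate. In both, two bonds form, C4-C7 and O6-C3, while C4-N8 and C7-C3 each drop to a single bond. The new ring runs through N8, C4, C7, C3 and O6, and it has five atoms. N8 itself gains no new bond in the drawing. It stands between C4 and O6, the two atoms of this molecule that do gain one, so the varied group sits on the middle atom, next to both bond-forming ends. The allyl group brings a carbon-carbon double bond of its own, and the drawn product keeps that bond untouched.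

What does this replacement on N8 do to the barrier, what does it do at the transition state, and where does it leave the energy at the end of the step? Here the level is ωB97M-V/def2-TZVP//B3LYP-D3(BJ)/def2-SVP in the gas phase, energies are told in electronic energy and a barrier is measured from the separated molecules, save where something else is named. For the barrier, going from the ethyl member to the allyl member lowers the barrier in electronic energy above the separated molecules at ωB97M-V/def2-TZVP//B3LYP-D3(BJ)/def2-SVP in the gas phase by 1.4 kcal/mol, from 2.2 kcal/mol to 0.8 kcal/mol.

Next come the two transition states, taken one member at a time. In the allyl member the reacting atoms form a ring of five atoms, with an endo shape and the formyl group s-cis to the C7-C3 double bond. In the ethyl member the calculation also has a ring of five reacting atoms, and the shape is endo, with the formyl group s-cis to the C7-C3 double bond. Charges are IAO charges and bond orders are Wiberg bond orders in the IAO basis, at B3LYP-D3(BJ)/def2-SVP. N8 is bonded to C4 and to O6, and the questions begin at these two atoms. How far has C4-C7 come in each member, how far has O6-C3 come, and what charge sits on C4, O6, C7 and C3? The two members are about the same in the share of its change in bond order that C4-C7 has made, the share of its change in bond order that O6-C3 has made, the charge on C4, the charge on O6, the charge on C7 and the charge on C3, all at the transition state. Placed on the path between the separated molecules and the product, the transition state is central in both members.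

The step ends in `C=CC[N:8]1[CH2:4][C@@H:7](C=O)[C@H:3](C(F)(F)F)[O:6]1` for the allyl member and in `CC[N:8]1[CH2:4][C@H:7](C=O)[C@@H:3](C(F)(F)F)[O:6]1` for the ethyl member, two rings that, apart from the arbitrary hand drawn, differ only in the group on N8. What energy separates each product from its starting molecules? The reaction energy in electronic energy between the separate, relaxed molecules of the two sides at ωB97M-V/def2-TZVP//B3LYP-D3(BJ)/def2-SVP in the gas phase for the ethyl member, -34.6 kcal/mol, is higher than that for the allyl member, -36.1 kcal/mol.

One more comparison returns to the barrier, now taken with the method that gave the geometries: the barrier in electronic energy above the separated molecules at B3LYP-D3(BJ)/def2-SVP in the gas phase for the ethyl member, -3.2 kcal/mol, is higher than that for the allyl member, -5.0 kcal/mol.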